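Begin at the reactant end of the path, before any bond has started to change. Take the whole step as drawn, left side to right side: `c1c[c:9]([N+:5]#[C-:6])ccc1C1CC1>>c1c[c:9]([C:6]#[N:5])ccc1C1CC1`. As drawn, from left to right, this step is a rearrangement of an isocyanide to a nitrile.

What do you have on the left? You have a benzene ring with two substituents, para to each other. One ring carbon, C9, carries the isocyanide group through its nitrogen, N5. That nitrogen is triple-bonded to the terminal carbon, C6, and the drawing gives N5 a formal positive charge and C6 a formal negative one. The other substituent is a cyclopropyl group, a three-membered carbon ring, on the ring carbon para to C9.

And on the right? You find the same benzene ring and the same cyclopropyl group in the same para relation. The group on C9 is now a cyano group, attached through its carbon: C9 is bonded to C6, and N5 is the terminal atom. The triple bond between those two atoms stands on both sides of the arrow, and the formal charges are gone. Nothing enters and nothing leaves, so both sides hold the same atoms.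

Which bonds change? Count them, and you get two. C9-N5 breaks. C9-C6 forms. Both bonds end at C9, so C9 exchanges one partner for another, N5 for C6, while N5 and C6 stay bonded to each other.

What does the step bear at its reacting atoms? Look at C9. Its two neighbours in the benzene ring are carbons that each carry a hydrogen, so both ortho positions are free of substituents. On the left, N5 has C9 and C6 as its neighbours, and C6 has N5 alone. On the right, C6 has C9 and N5, and N5 has C6 alone. The cyclopropyl group sits on none of these atoms and next to none of them: the ring carbon that carries it lies three bonds from C9, and the three-membered ring stays intact on both sides of the arrow.

Energies are electronic, at B3LYP-D3(BJ)/def2-SVP in the gas phase, counted from the minimum at the reactant end of the path; how far a bond has come means the share made of its change in Wiberg bond order between the path's two ends. The barrier comes to 41.8 kcal/mol, the reaction energy to -19.6 kcal/mol. The saddle point has C9-C6 at 1.63 Å (bond order 0.70) and C9-N5 at 1.80 Å (bond order 0.44). 62%: so far, on the mean, the two forming and breaking bonds have come at the saddle point; over 195 steps of the class, computed alike, the median is 61%, and the middle eight tenths run from 53% to 62%: this step lies at the upper edge of that span, within a point of its end. Beside two other classes computed alike, from the most downhill on, each with its median reaction energy and the median of how far the bonds have come at its saddle points: 67 steps of the kind a diimide reduction of an alkyne: -89.5 kcal/mol, 15%; this step's own class, 195 steps: -19.3 kcal/mol, 61%; 143 steps of the kind a [2+2] cycloreversion of a beta-lactone to a ketene and a carbonyl compound: +25.4 kcal/mol, 62%. Eight of ten or more of the steps of this step's class keep within 8 points of its median; allow for as much on a next step of the class.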